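I start with what sits where. In `C[N:1]=[N+:5]=[N-:7]` a methyl group sits on N1. N5 is the central nitrogen and carries the formal plus charge. N7 is the terminal nitrogen and carries the formal minus charge. In `Clc1ccc([C:3]#[CH:9])cc1` a chlorophenyl ring sits on C3. The chlorine stands on that ring opposite the alkyne. C3 bears no hydrogen. C9 is the alkyne end and carries one hydrogen. So the two alkyne carbons differ, and the two outer nitrogens differ too. The full step as drawn is `C[N:1]=[N+:5]=[N-:7].Clc1ccc([C:3]#[CH:9])cc1>>C[n:1]1[n:5][n:7][c:3](-c2ccc(Cl)cc2)[cH:9]1`.

I read the right side atom by atom. N1 keeps its methyl group and is now bonded to C9. N7 is now bonded to C3, which keeps the chlorophenyl ring. Hence N1-C9 forms and N7-C3 forms. The new ring of the product has five atoms. Walking round it, I meet N1, N5, N7, C3 and C9. The methyl group stays outside that ring.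

The step drawn here, read from left to right, is a 1,3-dipolar cycloaddition of an azide to an alkyne.

Two things stay open, and the drawing settles neither: where the transition state lies, and how high it stands. I cannot read energies off a drawing, so I fix my terms now. The setting, unless another is named: electronic energy, B3LYP-D3(BJ)/def2-SVP, the gas phase, with a barrier measured from the complex of the two partners. The charges are IAO charges and the bond orders are of Wiberg's kind, in the IAO basis.

Now I follow the path from the reactant end. I watch N1 and C9 on one side, N7 and C3 on the other: once 26% of the stretch of the path in which the bonds change lies behind, the electronic energy at B3LYP-D3(BJ)/def2-SVP in the gas phase has come to 19.8 kcal/mol above the complex of the two partners; N1-C9 measures 2.18 Å (bond order 0.25), N7-C3 measures 2.32 Å (0.22).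

Where does the transition state lie? The transition state is reached at 29% of the stretch of the path in which the bonds change. How high does the path stand there? The calculation gives a 20.0 kcal/mol barrier in electronic energy above the complex of the two partners at B3LYP-D3(BJ)/def2-SVP in the gas phase. Next to that I set a 23.9 kcal/mol barrier in electronic energy above the complex of the two partners at ωB97M-V/def2-TZVP//B3LYP-D3(BJ)/def2-SVP in the gas phase. Is this transition state early or late? Early or late is judged here by the bond orders: on average the two forming bonds have come 21% of their way at the transition state (early under 40%, late over 60%), which makes it early; the place on the way, in per cent of the stretch, is a second measure. Along the path the bonds change in one stage.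

C9 stays bonded to C3 in the drawn product, and N5 stays bonded to N1 and N7. Now I look at N1 and C9 again, and at N7 and C3: once 50% of the stretch of the path in which the bonds change lies behind, the electronic energy at B3LYP-D3(BJ)/def2-SVP in the gas phase has come to 13.1 kcal/mol above the complex of the two partners; N1-C9 measures 1.92 Å (bond order 0.59), N7-C3 measures 2.04 Å (0.55).

The point at 50% of that stretch is not the path's end: its energy stands 84.0 kcal/mol above the minimum at the product end of the path. The whole step carries a reaction energy of -70.9 kcal/mol in electronic energy between the minima at the two ends of the path at B3LYP-D3(BJ)/def2-SVP in the gas phase.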